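Question: which bonds change in this rearrangement of one ring into another, what is its barrier in two kinds of calculation, and what does that give for a next step of its class?

The structures, `O=[C:9]1CC[N:1]=[CH:3][NH:7]1>>[H]/[N:7]=[CH:3]/[N:1]1CC[C:9]1=O`, put a carbonyl oxygen on C9 and one hydrogen on each of N7 and C3. This step is classed by the bonds that change in it: a carbon-nitrogen bond forms, a carbon-nitrogen bond breaks, a carbon-nitrogen single bond becomes a double bond and a carbon-nitrogen double bond becomes a single bond; the other members are steps that start from one molecule, taken from two public data sets and computed anew, that share this pattern. In the steps of one class the same bonds change and the same ones share an atom; the members have at most 9 non-hydrogen atoms.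

The reactant is a six-membered ring of four carbons and two nitrogens. From C9 the ring runs through two methylene groups to N1, then across C3 to N7 and back to C9. N1 carries one of the methylene groups and a double bond to C3, and N7 stands between C3 and the carbonyl carbon C9 as the nitrogen of an amide. The bond C9-N1 forms and N7-C9 breaks; N7-C3 rises to a double bond and C3-N1 drops to a single bond. At the saddle point C9, N1, C3 and N7 form a ring of four atoms. The product holds a new four-membered lactam ring of C9, N1 and the two methylene carbons; outside that ring N1 bears C3, and C3 bears its hydrogen and a double bond to N7, which ends the chain with its own hydrogen.

Both barriers are electronic energies in the gas phase, counted from the minimum at the reactant end of the path, on geometries from B3LYP-D3(BJ)/def2-SVP. +0.5 kcal/mol: by so much this step's barrier moves from B3LYP/def2-SVP, 72.7 kcal/mol, to B3LYP-D3(BJ)/def2-SVP, 73.2 kcal/mol. In its class, 83 steps computed alike, the same change comes to 0.0 kcal/mol in the median and to between -0.8 kcal/mol and +0.7 kcal/mol in eight of ten: this step lies inside that span. The class's median move is small, 0.0 kcal/mol, so it is the allowance that counts; take the barrier at B3LYP/def2-SVP of a next step computed alike and add the median of its class; the barrier at B3LYP-D3(BJ)/def2-SVP should lie within 0.8 kcal/mol of that: in the class itself that held for eight of ten or more of the steps. On this step itself the barrier at B3LYP/def2-SVP lies 0.5 kcal/mol from the one at B3LYP-D3(BJ)/def2-SVP; the median added brings it to 72.7 kcal/mol, 0.5 kcal/mol away: within the allowance. The 83 steps counted include this step.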